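`CC(=O)OCC[C:7]#[CH:8].C[BH:1]C`

Two bonds have to be made and one has to be broken: C8-B1 forms, C7-H1 forms and B1-H1 breaks. The step as drawn is `CC(=O)OCC[C:7]#[CH:8].C[BH:1]C>>CC(=O)OCC/[CH:7]=[CH:8]/[B:1](C)C`.

Read from the structures, C8 is the terminal carbon of the triple bond and carries its own hydrogen. C7 is the inner carbon of that bond and carries the two-carbon chain that ends at the oxygen of the ester group. B1 carries two methyl groups and H1, and H1 is the one hydrogen that moves. The ester group stands at the other end of the chain, and none of its bonds is drawn as changing. In the drawn product, B1 stands on C8 and the former H1 on C7, C7 and C8 are joined by a double bond, and B1 and the chain lie on opposite sides of it.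

The step drawn here, read from left to right, is a hydroboration of an alkyne by a free monomeric borane, boron and hydrogen adding to one side over four centres.

Three things stay open: the order of the changes, the height of the barrier and the place of the transition state on the path.

Numbers come in from here on. The bond orders are of Wiberg's kind, in the IAO basis and the charges are IAO charges. The setting, unless another is named: electronic energy, B3LYP-D3(BJ)/def2-SVP, the gas phase, with a barrier measured from the complex of the two partners.

Look at the atom pairs C8 and B1, C7 and H1, and B1 and H1. In the calculation, 2% of the way along the stretch of the path in which the bonds change, the electronic energy at B3LYP-D3(BJ)/def2-SVP in the gas phase lies 1.7 kcal/mol above the complex of the two partners; C8-B1 measures 2.25 Å (bond order 0.20), C7-H1 measures 2.43 Å (0.00), B1-H1 measures 1.22 Å (0.94).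

C8-B1 and C7-H1 are the two bonds that form. Do they change together or one after the other? Along the path C8-B1 changes before C7-H1. C8-B1 has made half of its change by 34% of the stretch of the path in which the bonds change, and C7-H1 has made half of its change by 51% of that stretch. For the bond that breaks, B1-H1 has made half of its change by 48% of that stretch. The path runs in one stage.

Next comes the height of the climb. How high is the barrier? The computed climb comes out as a 5.2 kcal/mol barrier in electronic energy above the complex of the two partners at B3LYP-D3(BJ)/def2-SVP in the gas phase. Beside it stands a 6.1 kcal/mol barrier in electronic energy above the complex of the two partners at ωB97M-V/def2-TZVP//B3LYP-D3(BJ)/def2-SVP in the gas phase.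

The last open matter is the place on the path. Where does the transition state lie? The transition state comes at 35% of the stretch of the path in which the bonds change. And how far have the three bonds come there? At the transition state the three forming and breaking bonds stand, on average, at 29% of their change in bond order; under 40% counts as early and over 60% as late, so it is early; the per cent of the stretch measures something else, the place on the way. C8-B1 is further along than C7-H1 at the transition state.

In the calculated structure, the bonds to look at are C8-B1 and C7-H1, with B1-H1 beside them. 35% of the way along the stretch of the path in which the bonds change, the electronic energy at B3LYP-D3(BJ)/def2-SVP in the gas phase lies 5.2 kcal/mol above the complex of the two partners; C8-B1 measures 1.75 Å (bond order 0.58), C7-H1 measures 1.84 Å (0.13), B1-H1 measures 1.25 Å (0.76).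

At 35% of that stretch the path is not yet at its end: the energy there lies 53.7 kcal/mol above the minimum at the product end of the path. The calculation gives a reaction energy of -48.5 kcal/mol in electronic energy between the minima at the two ends of the path at B3LYP-D3(BJ)/def2-SVP in the gas phase.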